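`COC/[CH:3]=[S+:4]/[O-:1].C[C:8]#[C:7]c1ccoc1>>COC[C@H:3]1[S:4][O:1][C:8](C)=[C:7]1c1ccoc1`

`N#CC/[CH:3]=[S+:4]/[O-:1].C[C:8]#[C:7]c1ccoc1>>C[C:8]1=[C:7](c2ccoc2)[C@@H:3](CC#N)[S:4][O:1]1`

The two reactions drawn here belong to one class: read from left to right, each is a 1,3-dipolar cycloaddition of a sulfine (a thiocarbonyl oxide) to an alkyne.

The single change between the two drawings is the group on C3 of the sulfine: the methoxymethyl member has a methoxymethyl group there, the cyanomethyl member a cyanomethyl group. Each group is joined to C3 through a methylene carbon, and that carbon carries a methoxy group in the one case and a cyano group in the other. The rest of the drawing is shared. In the sulfine, C3 bears one hydrogen and is double-bonded to S4, which has a positive charge; S4 is singly bonded to O1, which has a negative charge. The partner is the same alkyne in both reactions, with a methyl group on C8 and a furan ring on C7. In both members two bonds form, C3-C7 and O1-C8. No bond is drawn as breaking: C3-S4 drops to a single bond and C7-C8 drops to a double bond. The changed group therefore sits directly on C3, an atom that gains a bond. Each product is a neutral five-membered ring of C3, S4, O1, C8 and C7, and C3 is now a stereocentre.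

The geometries come from the gas phase for both media; every barrier below is an electronic energy at B3LYP-D3(BJ)/def2-SVP; the zero of both barriers is the separated molecules; gaps of 1.0 kcal/mol or less are left uncalled.

The methoxymethyl member's barrier stands at 11.0 kcal/mol and the cyanomethyl member's at 9.5 kcal/mol in the gas phase: the cyanomethyl member has the lower one, by 1.5 kcal/mol.

In a conductor-like polarizable continuum model of acetonitrile one finds a barrier of 14.7 kcal/mol for the methoxymethyl member and of 13.9 kcal/mol for the cyanomethyl member: 0.8 kcal/mol apart, and so too close to call.

The barriers move by +3.7 kcal/mol for the methoxymethyl member and by +4.4 kcal/mol for the cyanomethyl member between the gas phase and the conductor-like model of acetonitrile; the gap, the cyanomethyl member's barrier less the methoxymethyl member's, goes from -1.5 kcal/mol to -0.8 kcal/mol: a move of 0.7 kcal/mol.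

Over 562 counted pairs, made of 457 reactions of this class, by size, the median move is 3.0 kcal/mol for a barrier and 0.4 kcal/mol for a gap, and eight gaps of ten move by 1.0 kcal/mol or less; counted over the 276 pairs whose gap is called in the gas phase: the same order in the conductor-like model of acetonitrile in 221, the other order in 1, too close to call in 54; this pair is one of those counted.

Turning to a further pair of the class, the gap in the conductor-like model of acetonitrile is usually found within 1.0 kcal/mol of the gap in the gas phase; against a gap's 0.4 kcal/mol, a barrier's own median move is 3.0 kcal/mol: twice as much or more; these numbers leave aside how near the continuum model comes to the truth.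

Worked on this pair: a move of 0.7 kcal/mol, within the 1.0 kcal/mol that eight of ten keep; the cyanomethyl member has the lower barrier in the gas phase; in the conductor-like model of acetonitrile the two are too close to call.

How often such an estimate holds was counted on some computed cases of the class; for further cases it may hold less often.

The def2-SVP basis is too small for the bonds of oxidised sulfur. Outside that comparison, on the same geometries, the more reliable ωB97M-V/def2-TZVP gives gas-phase barriers of 21.2 kcal/mol for the methoxymethyl member and 19.5 kcal/mol for the cyanomethyl member.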